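The bonds to be made and broken stand in the drawing itself: in `COc1ccc([CH2:3][C:4]Cl)cc1>>COc1ccc(/[CH:3]=[CH:4]/Cl)cc1`, H3-C4 forms and H3-C3 breaks. The step drawn here, read from left to right, is a 1,2-shift of hydrogen in a singlet carbene. One bond to hydrogen is therefore exchanged for another, and H3 is the atom that changes its partner. On the left-hand side stands the carbene, whose divalent centre is C4. A chlorine atom sits on C4, and this atom is the one substituent that the carbene centre carries as drawn. C3 is a methylene carbon on the left-hand side, and H3 is one of its two hydrogens. The aryl ring on C3 carries a methoxy group para to the point of attachment. On the right-hand side stands an alkene in which C3 holds a single hydrogen and C4 holds the former H3, and the divalent carbon of the reactant has no counterpart. Drawn single on the left-hand side, C3-C4 rises to a double bond on the right-hand side. The double bond is drawn with the aryl ring and the chlorine atom on opposite sides, the E arrangement. Each side of the arrow is one neutral molecule, and the two molecules are isomers of each other. The two reaction energies told here are taken between the reactant and the product, each at its lowest located minimum, as the product side's energy less the reactant side's; the class is one in which one molecule becomes another; everything here is at B3LYP-D3(BJ)/def2-SVP in the gas phase, the geometries and harmonic frequencies too. A correction of +1.7 kcal/mol leads from this step's reaction energy of -64.5 kcal/mol in electronic energy to -62.8 kcal/mol with zero-point energy. Every vibration keeps some energy even at absolute zero, its zero-point energy; the number of molecules stays the same, so no free motion is traded for vibration: the correction comes from vibrations that have grown stiffer or softer. Whatever the class, over 14,077 computed steps in which one molecule becomes another, the largest with 26 non-hydrogen atoms, the median correction is 0.0 kcal/mol, four in five from -0.9 kcal/mol to +1.8 kcal/mol; without a class to go by, the estimate is the electronic reaction energy itself, give or take 1.8 kcal/mol. Within the class, over 117 counted steps, the correction has its median at +1.6 kcal/mol; +0.8 kcal/mol to +2.0 kcal/mol holds four of five; the step told here stands inside that range. To estimate the reaction energy with zero-point energy of a further step of this class, add 1.6 kcal/mol to its electronic reaction energy and allow 0.8 kcal/mol, as far as that range reaches from the median; it is the correction's spread that the margin measures: how accurate the reaction energy is at this level is another matter. This step by the coarser rule: -64.5 kcal/mol unchanged, against -62.8 kcal/mol from the calculation, a gap of 1.7 kcal/mol, inside that rule's margin of 1.8 kcal/mol. The class's rule on this step: -64.5 kcal/mol plus 1.6 kcal/mol gives -62.9 kcal/mol, 0.1 kcal/mol from the computed -62.8 kcal/mol, inside the class's margin of 0.8 kcal/mol; here the class's rule comes nearer.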